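In `CO[B:7](OC)[CH2:3][CH:1]=[CH2:8]`, B7 bears two methoxy groups and the methylene carbon C3; it has three bonds in all, and no atom carries a formal charge. C3 is joined to C1, which bears one hydrogen and is double-bonded to the terminal methylene carbon C8. The carbon chain on boron therefore runs from C3 through C1 to C8. In `FC(F)(F)[CH:4]=[O:5]`, the carbonyl carbon C4 bears one hydrogen and the trifluoromethyl group, and O5 is bonded to C4 alone. The product as drawn is `CO[B:7](OC)[O:5][C@@H:4](C(F)(F)F)[CH2:8][CH:1]=[CH2:3]`. As drawn, from left to right, this step is an allylboration of an aldehyde.

Six labelled atoms take part in the change: B7, C3, C1, C8, C4 and O5. Two bonds form. C8-C4 joins the terminal carbon of the chain to the carbonyl carbon, and B7-O5 joins boron to the carbonyl oxygen. One bond breaks: C3-B7, the link between boron and the carbon chain. Three further bonds stay in place and change their order as drawn. C1-C3 rises to a double bond, C8-C1 drops to a single bond, and O5-C4 drops to a single bond. In the product, C4 is a stereocentre bearing hydrogen, the trifluoromethyl group, O5 and C8. B7 now bears three oxygen atoms and no carbon, and C3 is the terminal methylene carbon of the new double bond.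

Both barriers are electronic energies in the gas phase, counted from the complex of the two partners, on geometries from B3LYP-D3(BJ)/def2-SVP. The two molecules first bind to a complex that lies 10.4 kcal/mol below them at B3LYP-D3(BJ)/def2-SVP; the saddle point lies above that complex and 2.7 kcal/mol below the separated molecules: hence the barriers here count from the complex. One caution: in a basis of this size each partner borrows the other's basis functions once the two are close, which lowers the complex and the transition state by a few kcal/mol against the separated molecules (basis-set superposition). This step's barrier is 7.7 kcal/mol at B3LYP-D3(BJ)/def2-SVP and 10.5 kcal/mol at B3LYP-D3(BJ)/def2-TZVP: it moves by +2.8 kcal/mol. For that change the class's median is +3.2 kcal/mol over 112 steps computed alike; eight of ten lie between +2.5 kcal/mol and +3.6 kcal/mol; this step lies inside that span. In eight of ten or more of these steps the class's median, added to the barrier at B3LYP-D3(BJ)/def2-SVP, gave the barrier at B3LYP-D3(BJ)/def2-TZVP to within 0.7 kcal/mol: on a next step of the class computed alike allow for that much. For this step too the sum came within the allowance: 10.9 kcal/mol, 0.4 kcal/mol from its barrier at B3LYP-D3(BJ)/def2-TZVP; taken as it is, the barrier at B3LYP-D3(BJ)/def2-SVP misses that at B3LYP-D3(BJ)/def2-TZVP by 2.8 kcal/mol; this step is one of the 112 steps counted.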